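The reaction as drawn for the methyl member is `C[c:8]1[n:4][n:2][cH:10][n:7][n:5]1.C[CH:11]=[CH2:3]>>C[C@:8]12[N:4]=[N:2][C@H:10]([N:7]=[N:5]1)[CH2:3][C@@H:11]2C`. The ring `C[c:8]1[n:4][n:2][cH:10][n:7][n:5]1` holds four nitrogen atoms and two carbon atoms. It carries a methyl group on C8 and a hydrogen on C10. The alkene `[CH2:3]=[CH:11]C` has a methylene end at C3 and a methyl group on C11. Two bonds form, C8-C11 and C10-C3. The second member keeps the same ring and exchanges the methyl group on C11 for an ethylthio group, as in `C=CSCC`. The changed group therefore sits directly on an atom that takes on a new bond.

The forecaster reasoned that the nitrogen-rich ring would be a very electron-poor partner for the alkene. It argued that raising the filled orbital of the alkene would lower the barrier. The forecaster expected the sulfur lone pair to raise that orbital more than a methyl group would. It reasoned that the size of the group and the softness of sulfur would trim that advantage and leave it standing. The forecaster expected the ethylthio member to have the lower barrier, and it guessed a definite gap between the two.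

Barriers are counted from the separated molecules; unless something else is named they are given in electronic energy, in the gas phase, at ωB97M-V/def2-TZVP//B3LYP-D3(BJ)/def2-SVP. The blind forecast that the ethylthio member would have the lower barrier does not hold: the barrier in electronic energy above the separated molecules at ωB97M-V/def2-TZVP//B3LYP-D3(BJ)/def2-SVP in the gas phase for the ethylthio member, 15.2 kcal/mol, is higher than that for the methyl member, 13.7 kcal/mol. Concerning the size of the gap, the blind forecast of 4.0 kcal/mol for the gap by which the ethylthio member would lie below the other, both barriers taken in electronic energy above the separated molecules at ωB97M-V/def2-TZVP//B3LYP-D3(BJ)/def2-SVP in the gas phase, came out 5.5 kcal/mol too large. In the calculation, the barrier in electronic energy above the separated molecules at ωB97M-V/def2-TZVP//B3LYP-D3(BJ)/def2-SVP in the gas phase of the ethylthio member lies 1.5 kcal/mol above that of the methyl member. Beside it stands a second comparison: the barrier in electronic energy above the separated molecules at B3LYP-D3(BJ)/def2-SVP in the gas phase for the methyl member, 9.7 kcal/mol, is higher than that for the ethylthio member, 8.6 kcal/mol.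

The transition states come next. The charges are IAO charges and the bond orders are of Wiberg's kind, in the IAO basis, at B3LYP-D3(BJ)/def2-SVP. The changed group stands on C11, and the bond to ask about is the one that reaches that atom. There, C8-C11 at the transition state of the ethylthio member, 2.41 Å, is longer than that bond at the transition state of the methyl member, 2.25 Å. At the methylene end, C10-C3 at the transition state of the ethylthio member, 1.94 Å, is shorter than that bond at the transition state of the methyl member, 2.07 Å. Within each member, C10-C3 at the transition state of the methyl member, 2.07 Å, is shorter than C8-C11, 2.25 Å, and C8-C11 at the transition state of the ethylthio member, 2.41 Å, is longer than C10-C3, 1.94 Å. At the transition state of the ethylthio member, C10-C3 is further along than C8-C11. The transition state is early in both members.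

The alkene carbons carry charges of their own: the charge on C11 at the transition state of the ethylthio member, -0.23 e, is more negative than that at the transition state of the methyl member, -0.09 e, and the charge on C3 at the transition state of the methyl member, -0.26 e, is more positive than that at the transition state of the ethylthio member, -0.29 e. On the ring side, the two members are about the same in the charge on C8 and the charge on C10, all at the transition state.

The step ends in `C[C@H]1C[C@H]2N=N[C@]1(C)N=N2` for the methyl member and in `CCS[C@@H]1C[C@H]2N=N[C@]1(C)N=N2` for the ethylthio member. For these two ends, the reaction energy in electronic energy between the separate, relaxed molecules of the two sides at ωB97M-V/def2-TZVP//B3LYP-D3(BJ)/def2-SVP in the gas phase for the ethylthio member, -22.7 kcal/mol, is higher than that for the methyl member, -25.9 kcal/mol.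

Does the C8-C11 distance at the transition state go along with the barrier here?

In this pair the lower barrier in electronic energy above the separated molecules at ωB97M-V/def2-TZVP//B3LYP-D3(BJ)/def2-SVP in the gas phase goes with the shorter C8-C11 distance at the transition state.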